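`[Rh+2:5]<-1<-2<-3<-4(<-[n:2]5c(c(C(c6ccc(cc6)Br)=O)n6c(ccc6)c5)-c5cccc[cH:6]5)(<-[cH]5[cH]1[cH]4[cH-]3[cH]52)[O:4]C(C(C)(C)C)=[O:1]`

A: Across this step the five-membered carbon ring stays on Rh5, and N2 stays on Rh5 as well.

B: The organic frame stays too: the six-membered ring with N2, its fused pyrrole ring, the bromobenzoyl group and the aryl ring that carries C6. Here is the step: `[Rh+2:5]<-1<-2<-3<-4(<-[n:2]5c(c(C(c6ccc(cc6)Br)=O)n6c(ccc6)c5)-c5cccc[cH:6]5)(<-[cH]5[cH]1[cH]4[cH-]3[cH]52)[O:4]C(C(C)(C)C)=[O:1]>>[Rh+2:5]1<-2<-3<-4<-5(<-[n:2]6cc7n(ccc7)c(C(c7ccc(Br)cc7)=O)c6-c6[c:6]1cccc6)(<-[cH]1[cH-]5[cH]2[cH]4[cH]31)<-[O:4]=C(C(C)(C)C)[OH:1]`. The origin of coordinates and energies is a neural network potential named OrbMol v2.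

A: What sits on the metal at the start?

B: At the start Rh5 bears cyclopentadienyl and pivalate. Next to them sits N2. The drawing leaves it out, but at the start C6 is in contact with Rh5. The system is a singly charged cation, treated without a counterion.

A: And what does the step do?

B: The drawing shows a metalation of an aromatic carbon by rhodium, with the proton passed to a bound carboxylate. As drawn, Rh5-C6 and H6-O1 form, and C6-H6 breaks. Opening the carboxylate chelate comes before this step and is not in the barrier.

A: The forecaster saw the drawing, the kind of step and a note on the starting form, and no number. It judged that O1 already sat near H6, with much of the cost of ring rotation and pivalate opening paid, and it took the step from this minimum to be short. It reasoned that the cationic metal acidified the C6-H6 bond, that the electron-rich pivalate served as a good internal base, and that the bare cyclopentadienyl ring left room and made the metal somewhat more electrophilic than a methylated ring would. It also counted a little added strain from the aroyl group, which twisted the aryl and heteroaryl rings and crowded the forming five-membered metallacycle, and it took the electron-poor ketone to weaken N2 as a donor. For the saddle point it pictured a balanced proton shuttle, with H6 about midway between C6 and O1 and the bond from Rh5 to C6 already almost formed. It saw the product gaining a strong metal-aryl bond and a neutral acid held through O4, with perhaps a hydrogen bond from O1 to the metallated system, and it judged the whole modestly downhill.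

B: OrbMol v2 approximates ωB97M-V/def2-TZVPD; a small network trained at that level on like steps corrected its electronic energies.

A: Then the energies, please.

B: The measure is gas-phase electronic energy, from the starting minimum. The calculation returns a 6.3 kcal/mol barrier. The path started from one initial conformer. For the barrier the forecast stood at 10.0 kcal/mol, 3.7 kcal/mol too high. Electronic energies hold no zero-point energy, while a hydrogen moves in this step.

A: Where does the step end?

B: The end lies 9.6 kcal/mol below the start. For the end minus the start the guess was -6.0 kcal/mol, 3.6 kcal/mol too high.

A: And the bonds in play?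

B: Rh5-C6 moves from 2.50 Å in the reactant form to 2.19 Å in the transition structure and to 2.02 Å in the product form. On Rh5-C6 at the saddle the forecaster offered 2.18 Å, which is 0.01 Å too short. In the reactant form C6-H6 is 1.09 Å, at the transition state 1.30 Å. The forecast of 1.35 Å for C6-H6 at the transition state lay 0.05 Å too long. H6-O1 is 1.36 Å at the transition state and 0.98 Å in the product form. At the saddle point the angle C6-H6-O1 comes to 165°.

A: What of the forming ring and the pivalate oxygen?

B: At the saddle point the angle N2-Rh5-C6 is 78°, in the product form 79°. At the saddle point the angle O4-Rh5-C6 comes to 101°. Rh5-O4 is 2.03 Å in the reactant form, 2.07 Å at the saddle point and 2.14 Å in the product form.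

A: What lies outside this step?

B: Just this one step of the cycle was calculated.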